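Student: When someone quotes a barrier for this ring closure, how much of the number belongs to the level of theory?

Tutor: Let us begin with what sits on the reacting atoms. One molecule, `C[C:2](O)=[N+:1]=[N-:6]`, has a methyl group and a hydroxyl group on C2, and C2 is double-bonded to N1, which carries the terminal nitrogen N6. The other molecule, `N=[C:9]=[CH2:5]`, has its central carbon C9 between a nitrogen bearing one hydrogen and the methylene end C5. The whole reaction as drawn is `C[C:2](O)=[N+:1]=[N-:6].N=[C:9]=[CH2:5]>>[H]/N=[C:9]1\[N:6]=[N:1][C:2](C)(O)[CH2:5]1`. Read across the arrow and you can count the changes. Two bonds form, C9-N6 and C2-C5. C5-C9 drops to a single bond, and C2-N1 drops to a single bond as well. The atoms C2, N1, N6, C9 and C5 now make a five-membered ring, so the methyl and hydroxyl groups stay on a ring carbon, and the nitrogen with its hydrogen stays outside the ring on C9.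

The saddle point of this step and the minima on both sides were optimised at B3LYP-D3(BJ)/def2-SVP. Every other level used for this step is a single point on those geometries. So there are two questions for this one saddle point. How high is the barrier at the level of the geometry, and what does each other level give? For the energies, the level is B3LYP-D3(BJ)/def2-SVP in the gas phase and the energies are given in electronic energy, unless something else is named; a barrier is counted from the separated molecules. At the geometry's own level, the calculation finds a barrier in electronic energy above the separated molecules at B3LYP-D3(BJ)/def2-SVP in the gas phase that comes to 7.0 kcal/mol.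

Next comes B3LYP/def2-SVP. This single point yields a barrier in electronic energy above the separated molecules at B3LYP/def2-SVP//B3LYP-D3(BJ)/def2-SVP in the gas phase that comes to 12.8 kcal/mol. Going from B3LYP-D3(BJ)/def2-SVP to B3LYP/def2-SVP//B3LYP-D3(BJ)/def2-SVP, in electronic energy in the gas phase, raises the barrier, counted from the separated molecules, by 5.7 kcal/mol.

The remaining level is M06-2X/def2-TZVP. Here the step has a barrier in electronic energy above the separated molecules at M06-2X/def2-TZVP//B3LYP-D3(BJ)/def2-SVP in the gas phase that comes to 13.0 kcal/mol. Going from B3LYP-D3(BJ)/def2-SVP to M06-2X/def2-TZVP//B3LYP-D3(BJ)/def2-SVP, in electronic energy in the gas phase, raises the barrier, counted from the separated molecules, by 6.0 kcal/mol.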